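`Fc1ccc([C:2]#[N+:1][CH2-:8])cc1.c1cc(C[C:6]#[CH:4])co1>>Fc1ccc([C:2]2=[N:1][CH2:8][CH:4]=[C:6]2Cc2ccoc2)cc1`

`Fc1ccc([C:2]#[N+:1][CH2-:8])cc1.COCC[C:6]#[CH:4]>>COCC[C:6]1=[CH:4][CH2:8][N:1]=[C:2]1c1ccc(F)cc1`

Read from left to right, both reactions drawn here are of one class: each is a 1,3-dipolar cycloaddition of a nitrile ylide to an alkyne.

Both members use one and the same nitrile ylide. Its para-fluorophenyl group stands on C2, and C2 is triply bonded to N1, which carries the formal positive charge. N1 is bonded to the methylene carbon C8, which carries the formal negative charge. The partner in both members is a terminal alkyne: C4 bears a hydrogen, and C6 bears a methylene carbon. Two bonds form, C2-C6 and C8-C4, and no bond breaks as drawn. C6-C4 drops from a triple to a double bond. The one group that is changed stands on the methylene carbon attached to C6, one atom away from an atom that gains a bond. The 3-furyl member carries the 3-furyl group there, a furan ring attached through a ring carbon. The methoxymethyl member carries the methoxymethyl group there, attached through its carbon, with a methyl group on the oxygen. Neither group stands on an atom that gains or loses a bond. Each product is a five-membered ring made of N1, C2, C6, C4 and C8, with a carbon-nitrogen double bond between N1 and C2 and a carbon-carbon double bond between C6 and C4. C8 is a ring methylene, C2 bears the para-fluorophenyl group, and C6 bears the methylene carbon with the changed group.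

The energies in both media rest on the geometries optimised in the gas phase; either member's barrier starts from the separated molecules; gaps of 1.0 kcal/mol or less are left uncalled; the kind of energy and the level stay the same throughout: electronic energy, at B3LYP-D3(BJ)/def2-SVP. The 3-furyl member comes to a barrier of 3.7 kcal/mol in the gas phase, the methoxymethyl member to one of 6.2 kcal/mol; the 3-furyl member's is the lower by 2.5 kcal/mol. In a conductor-like polarizable continuum model of toluene, the 3-furyl member has a barrier of 4.8 kcal/mol and the methoxymethyl member one of 6.9 kcal/mol; between the two lies a gap of 2.1 kcal/mol, the 3-furyl member being the lower. The barriers move by +1.1 kcal/mol for the 3-furyl member and by +0.7 kcal/mol for the methoxymethyl member between the gas phase and the conductor-like model of toluene; the gap between the two, counted as the methoxymethyl member's barrier less the 3-furyl member's, changes from +2.5 kcal/mol to +2.1 kcal/mol, by 0.4 kcal/mol. For the 136 pairs counted in this class, which 153 reactions make up, a single barrier moves by a median of 1.0 kcal/mol, the gap of a pair by a median of 0.3 kcal/mol, signs left aside; eight of ten gaps stay within 0.5 kcal/mol; among the 99 pairs with a called gap in the gas phase the order is the same in the conductor-like model of toluene for 94, the other way round for none and too close to call for 5; this pair is one of those counted. For a further pair of this class, the gap in the gas phase stands for the gap in the conductor-like model of toluene, give or take 0.5 kcal/mol in eight cases of ten; a single barrier is another matter: its median move, 1.0 kcal/mol, is at least twice the gap's, 0.3 kcal/mol; none of these numbers says how accurate the continuum model is. Here the gap moves by 0.4 kcal/mol, which is within the allowance of 0.5 kcal/mol; the order of the two holds, with the 3-furyl member the lower in the gas phase as in the conductor-like model of toluene.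

How often such an estimate holds was counted on some computed cases of the class; for further cases it may hold less often.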